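`[CH2:2]=[N+:3]=[N-:1].C[C:7]([N+](=O)[O-])=[CH2:5]>>C[C@@:7]1([N+](=O)[O-])[CH2:2][N:3]=[N:1][CH2:5]1`

`[CH2:2]=[N+:3]=[N-:1].CS[C:7](C)=[CH2:5]>>CS[C@:7]1(C)[CH2:2][N:3]=[N:1][CH2:5]1`

As drawn, from left to right, either reaction is a 1,3-dipolar cycloaddition of a diazo compound to an alkene.

The single change between the two structures is the group on C7: the nitro member carries a nitro group there, bound through its nitrogen, and the methylthio member a methylthio group, bound through sulfur. Diazomethane is the same molecule in both reactions, with its carbon labelled C2, its central nitrogen N3 and its terminal nitrogen N1. Each alkene has a methylene end, C5, double-bonded to C7, and C7 also carries a methyl group. In both reactions two bonds form, C2-C7 and N1-C5, and none breaks as drawn. C2-N3 drops to a single bond, and C7-C5 drops to a single bond. The changed group thus sits directly on an atom that gains a bond. Each product is a five-membered ring of C2, N3, N1, C5 and C7, with a double bond between the two nitrogens; C7 bears the methyl group and the nitro or methylthio group.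

The zero of both barriers is the separated molecules; every barrier below is computed at B3LYP-D3(BJ)/def2-SVP in the gas phase; two barriers that lie 1.0 kcal/mol or less apart count as too close to call; each structure is optimised at B3LYP-D3(BJ)/def2-SVP, and the harmonic frequencies are computed on it at the same level; to get the zero-point-corrected energy, the harmonic vibrations' zero-point energy is added to the electronic energy.

In electronic energy the barrier is 9.6 kcal/mol for the nitro member and 14.4 kcal/mol for the methylthio member; between the two lies a gap of 4.8 kcal/mol, the nitro member being the lower.

The nitro member's barrier stands at 11.7 kcal/mol and the methylthio member's at 16.1 kcal/mol in the zero-point-corrected energy; the gap is 4.4 kcal/mol, and the lower barrier is the nitro member's.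

With the change of the kind of energy the nitro member's barrier moves by +2.1 kcal/mol and the methylthio member's by +1.7 kcal/mol: the gap (the methylthio member's barrier less the nitro member's) goes from +4.8 kcal/mol to +4.4 kcal/mol and so moves by 0.4 kcal/mol.

With 122 pairs of 139 reactions of this class counted, by size, the median move is 1.9 kcal/mol for a barrier and 0.2 kcal/mol for a gap, and eight gaps of ten move by 0.3 kcal/mol or less; counted over the 102 pairs whose gap is called in electronic energy: the same order in the zero-point-corrected energy in 102, the other order in none, too close to call in none; this pair is one of those counted.

Where a further pair of the class comes in, carry the gap over from electronic energy to the zero-point-corrected energy unchanged and allow 0.3 kcal/mol, which covers eight cases of ten; against a gap's 0.2 kcal/mol, a barrier's own median move is 1.9 kcal/mol: twice as much or more; the 0.3 kcal/mol comes from the spread of the gaps' moves and holds nothing of the error of the harmonic treatment.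

Here the gap moves by 0.4 kcal/mol and so lies beyond the 0.3 kcal/mol that eight of ten keep; the pair's order holds: the nitro member has the lower barrier in electronic energy and in the zero-point-corrected energy.

How often such an estimate holds was counted on some computed cases of the class; for further cases it may hold less often.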